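A: The forecaster could see the structures and the bonds that change, and it could see the level, the medium and the question asked. It could see no number of the calculation. Here is the step as drawn: `[C:4]([CH3:7])(C)([C@@H]1CC[C@H](C)[C@@H]2CC(C(=C2C1)C)=O)[O:6][C:1](C)=[O:9]>>[OH:9][C:1](C)=[O:6].[C@@H]1(C)[C@H]2C(C[C@@H](CC1)[C:4](C)=[CH2:7])=C(C(=O)C2)C`.

B: What can be read off that drawing?

A: Read left to right, the step is a loss of acetic acid from an acetate. In the reactant, C4 carries O6 of the acetate, a methyl group, C7 and a ring carbon. C7 is a methyl carbon bearing H7, and C1 is joined to O6, O9 and a methyl group. O9-H7 forms, while O6-C4 and C7-H7 break. C1-O9 becomes single, C1-O6 rises to a double bond and C4-C7 turns into a double bond.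

B: How did the forecaster reason toward a barrier?

A: It reasoned that positive charge would build up at C4 in the transition state. A tertiary C4 should stabilise that charge well, and that should lower the barrier. The forecaster judged that the enone would exert only a weak inductive effect from its remote place. The forecaster argued that the gas phase would give charge separation no help, and it concluded that the barrier would stay high.

B: And the lengths?

A: The forecaster expected the carbon-oxygen bond to run well ahead of the proton transfer. O6-C4 should be greatly stretched at the transition state. The hydrogen should sit roughly central in its transfer, and O9-H7 should be slightly long. The forecaster reasoned that C7-H7 would be only partly broken, and it thought that the cationic carbon would make that hydrogen acidic.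

B: What stands behind the numbers that come now?

A: Structures and energies were taken from OrbMol v2, a neural network potential. The potential imitates ωB97M-V in def2-TZVPD. Every electronic energy carries a correction from a small network taught on similar steps at the potential's target DFT level. The scale is gas-phase electronic energy, from the minimum at the start of the path.

B: How high is the step, then?

A: The computation returns a 39.8 kcal/mol barrier. The blind forecast of 43.0 kcal/mol for the barrier lay 3.2 kcal/mol too high. A single initial conformer lies behind the barrier.

B: And the two sides of the reaction?

A: The step comes with a 6.2 kcal/mol reaction energy from start to end of the path, with the products still together as one complex.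

B: Turn to the transition state. How far has each bond changed?

A: GFN2-xTB yielded the Wiberg bond orders. Around C1 the computation finds a C1-O9 bond order of 1.42 in the transition structure and a C1-O6 bond order of 1.50. Around C4 come an O6-C4 bond order of 0.23 and a C4-C7 bond order of 1.36. At H7 stand a C7-H7 bond order of 0.52 and an O9-H7 bond order of 0.29.

B: And the lengths of the bonds that break?

A: For the carbon-hydrogen bond the optimised structures have C7-H7 measuring 1.08 Å at the path's reactant end and C7-H7 measuring 1.27 Å at the saddle. For the carbon-oxygen bond they have O6-C4 at 1.47 Å at the path's start, beside O6-C4 at 2.15 Å at the transition state. The guess of 2.30 Å for O6-C4 turned out 0.15 Å too long.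

B: The bond that forms?

A: Here the geometries give O9-H7 measuring 0.98 Å at the product end and O9-H7 measuring 1.39 Å at the saddle point. The forecast of 1.30 Å for O9-H7 proved 0.09 Å too short. The electronic energies include no zero-point energy, while a hydrogen moves in this step.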